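Problem. Take the step `O=[CH:2][NH:3][CH2:7][CH3:4]>>O=[CH:2][CH3:4].[NH:3]=[CH2:7]`. How high is the barrier above the reactant, and how long are C4-C2, C4-C7 and N3-C2 at the transition state? Give the answer in this convention. The data set of Grambow, Pattanaik and Green gives the saddle point and the energies at B97-D3/def2-mSVP: electronic energies in the gas phase, each side as the set optimised it, the molecules of a side together as one complex. Ours, at B3LYP-D3(BJ)/def2-SVP on the set's geometries, are the bond orders (Wiberg, IAO basis), the IAO charges and any energy named at that level. The set checked that the motion of the imaginary mode fits the bonds that change, and it reports no path followed down from the saddle point.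

I read the reactant `O=[CH:2][NH:3][CH2:7][CH3:4]`. The formyl carbon C2 is bonded to N3. N3 is bonded to C7, and C7 carries the methyl carbon C4. Now the products, `O=[CH:2][CH3:4]` and `[NH:3]=[CH2:7]`. C4 is bonded to C2 there. So C4-C2 forms. C4-C7 breaks. N3-C2 breaks. C7-N3 rises to a double bond. I commit to that list.

What kind of transition state is this? The reacting atoms C2, N3, C7 and C4 form a ring of four atoms. The methyl group is held between two carbons.

How long are the three bonds in that ring? I need the references. The reactant has C4-C7 measuring 1.53 Å in the reactant and N3-C2 measuring 1.37 Å. The optimised saddle point shows C4-C2 at 2.01 Å and C4-C7 at 2.25 Å and N3-C2 at 1.71 Å at the transition state.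

Which of the three has changed furthest there? On the methyl carbon's two bonds: at the transition state, C4-C2 is less advanced than C4-C7. On the two breaking bonds: at the transition state, C4-C7 is further along than N3-C2. As shares: C4-C7 stands at 71% of its change in bond order at the transition state, and N3-C2 stands at 52% of its change in bond order. For the new bond, C4-C2 stands at 48% of its change in bond order.

Where does the saddle point stand overall? In the calculation the saddle point is central.

How high is it? The calculation gives a barrier of 95.1 kcal/mol above the reactant. What does the step cost overall? It comes with a reaction energy of 33.2 kcal/mol. And the way back? That leaves a reverse barrier of 62.0 kcal/mol above the products' complex.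

The answer: a barrier of 95.1 kcal/mol above the reactant at B97-D3/def2-mSVP; C4-C2 at 2.01 Å and C4-C7 at 2.25 Å and N3-C2 at 1.71 Å at the transition state.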